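The ring of six reacting atoms at the saddle point belongs to this step: `C[CH2:1][C@@H:4](O)[CH2:2][OH:3]>>C/[CH:1]=[CH:4]\O.[O:3]=[CH2:2].[H][H]`. The bonds that change in this step: a hydrogen-hydrogen bond forms, a carbon-carbon bond breaks, a carbon-hydrogen bond breaks, a hydrogen-oxygen bond breaks, a carbon-carbon single bond becomes a double bond and a carbon-oxygen single bond becomes a double bond; the members of its class, steps that start from one molecule, drawn from two public data sets and recomputed here, share this pattern. Of a structure only the changing bonds, and which of them have an atom in common, decide on membership; 8 non-hydrogen atoms is the largest member's size. The reactant is a diol, a four-carbon chain with hydroxyl groups on neighbouring carbons. C1 is the methylene carbon of the ethyl end: it bears the methyl group, H1 and a further hydrogen. C4 is the stereocentre, bonded to C1 and C2 and bearing a hydroxyl group and a hydrogen. C2 is the terminal methylene carbon, with two hydrogens and O3 on it, and O3 is the oxygen of the primary hydroxyl group, bearing H3. The ring at the saddle point is H1, C1, C4, C2, O3, H3, closing back on H1. C1-H1 breaks, O3-H3 breaks and C4-C2 breaks. C1-C4 rises to a double bond, giving an enol: C1 now bears the methyl group and a hydrogen, C4 the hydroxyl group and a hydrogen, with methyl and hydroxyl on the same side as drawn. C2-O3 rises to a double bond, giving formaldehyde, with C2 bearing its two hydrogens. H1-H3 forms, giving dihydrogen. In this class one molecule passes through the saddle point; level, geometries and harmonic frequencies: B3LYP-D3(BJ)/def2-SVP, gas phase; both barriers count from the minimum at the reactant end of the path. Zero-point energy is what a molecule's vibrations keep at absolute zero; a barrier takes in its change from starting point to saddle point. This step has an electronic barrier of 85.1 kcal/mol; with zero-point energy it stands at 77.3 kcal/mol: a correction of -7.8 kcal/mol. In the 41 steps counted for this class the median correction is -7.3 kcal/mol, four in five from -8.4 kcal/mol to -6.2 kcal/mol; this step's correction lies inside that range. A margin of 1.1 kcal/mol around the electronic barrier less 7.3 kcal/mol took in at least four in five of these steps: keep it for a further step. What the median correction gives here, 77.8 kcal/mol, misses the computed 77.3 kcal/mol by 0.5 kcal/mol: inside the margin. On the same geometries the more reliable ωB97M-V/def2-TZVP gives this step an electronic barrier of 95.2 kcal/mol.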